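Bonds to make in `CC[C:4]#[N+:9][CH2-:6].C/[CH:1]=[N:3]/C>>CC[C:4]1=[N:9][CH2:6][N:3](C)[C@@H:1]1C`: C4-C1 and C6-N3. As drawn, no bond breaks outright, C4-N9 drops to a double bond, and C1-N3 drops to a single bond.

Reading the labels on the left-hand molecule: C4 carries the ethyl group and is bonded to N9, and C6 is the methylene end on N9. N9 bears the formal plus charge and C6 the formal minus charge. In the imine, C1 carries a methyl group and a hydrogen, and N3 carries a methyl group. The new bonds join C4 to the imine carbon and C6 to the imine nitrogen, so a five-membered ring closes through C4, N9, C6, N3 and C1. All three substituents stay where they were, the ethyl group on C4 and the methyl groups on C1 and N3. The product as drawn has no formal charges, and C1 is a stereocentre in it.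

The step drawn here, read from left to right, is a 1,3-dipolar cycloaddition of a nitrile ylide to an imine.

The geometries come from B3LYP-D3(BJ)/def2-SVP: the saddle point and the minima on both sides were optimised there. M06-2X/6-311+G(d,p) and PBE0-D3(BJ)/def2-TZVP are single points on those geometries. Open questions for these notes: how far does the barrier shift on going to each of those two levels? How high is the climb to this saddle point at each level? And what is the reaction energy at each?

Energies are given in electronic energy at B3LYP-D3(BJ)/def2-SVP in the gas phase, unless something else is named, and a barrier is counted from the separated molecules.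

Shifts come first, each taken against the level of the geometry. Set against B3LYP-D3(BJ)/def2-SVP, M06-2X/6-311+G(d,p)//B3LYP-D3(BJ)/def2-SVP raises the barrier, counted from the separated molecules, by 1.4 kcal/mol, both in electronic energy in the gas phase. Next in line: set against B3LYP-D3(BJ)/def2-SVP, PBE0-D3(BJ)/def2-TZVP//B3LYP-D3(BJ)/def2-SVP moves the barrier, counted from the separated molecules, by 0.3 kcal/mol, which counts as about the same, both in electronic energy in the gas phase.

Now the barriers themselves, in the same order of levels, with the level of the geometry in front: keeping the structures of the saddle point and of the minima on both sides as B3LYP-D3(BJ)/def2-SVP gave them, the barrier in electronic energy above the separated molecules in the gas phase is 4.5 kcal/mol at B3LYP-D3(BJ)/def2-SVP, 5.9 kcal/mol at M06-2X/6-311+G(d,p) and 4.8 kcal/mol at PBE0-D3(BJ)/def2-TZVP.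

On to the two sides of the reaction. The calculation has a -62.1 kcal/mol reaction energy in electronic energy between the separate, relaxed molecules of the two sides at B3LYP-D3(BJ)/def2-SVP in the gas phase. Next comes a -66.7 kcal/mol reaction energy in electronic energy between the separate, relaxed molecules of the two sides at M06-2X/6-311+G(d,p)//B3LYP-D3(BJ)/def2-SVP in the gas phase. The third entry in my notes is a -67.5 kcal/mol reaction energy in electronic energy between the separate, relaxed molecules of the two sides at PBE0-D3(BJ)/def2-TZVP//B3LYP-D3(BJ)/def2-SVP in the gas phase.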